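`CC(C)(C)O[CH2:4][C:3](=O)[N:9]=[N+:2]=[N-:7]`

C4-N9 has to form, C4-C3 has to break and N9-N2 has to break in the step as drawn: `CC(C)(C)O[CH2:4][C:3](=O)[N:9]=[N+:2]=[N-:7]>>CC(C)(C)O[CH2:4][N:9]=[C:3]=O.[N:2]#[N:7]`. The step drawn here, read from left to right, is a Curtius rearrangement.

The reactant is a neutral acyl azide, and its chain can be read from one end to the other. A tert-butyl group is joined through an ether oxygen to the methylene carbon C4. C4 carries two hydrogens and is bonded to the carbonyl carbon C3. C3 bears a doubly bonded oxygen and, as its third neighbour, N9, the inner nitrogen of the azide group. That group runs from N9 through N2 to N7, drawn with two double bonds, a formal positive charge on N2 and a formal negative charge on N7. The tert-butyl group and the ether oxygen keep their bonds as drawn, so the reacting atoms are C4, C3, N9, N2 and N7.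

Two bonds break. C4-C3 is lost, which takes the methylene carbon off the carbonyl carbon. N9-N2 breaks as well, and this parts the azide group into N9 on one side and the pair N2 and N7 on the other. One bond forms: the new bond C4-N9 joins the methylene carbon to the nitrogen, so that N9 now stands between C4 and C3. C3-N9, drawn single in the reactant, rises to a double bond, and C3 now bears two double bonds, one to N9 and one to its oxygen: an isocyanate group on the methylene carbon. N2-N7 is drawn double in the reactant and triple on the product side, where N2 and N7 make up a separate molecule of dinitrogen and the two formal charges are gone.

In this class one molecule passes through the saddle point; level, geometries and harmonic frequencies: B3LYP-D3(BJ)/def2-SVP; an ideal gas, 298.15 K, 1 atm; barriers count from the reactant at its lowest located minimum. From electronic to Gibbs free energy a barrier adds three changes: zero-point energy, thermal enthalpy, and entropy times minus the temperature. The barrier goes from 35.0 kcal/mol in electronic energy to 31.4 kcal/mol in free energy: by -3.6 kcal/mol. The entropy term alone comes to -1.4 kcal/mol: a single molecule keeps its translation and nearly all its rotation on the way to the saddle point. 220 reactions counted for the class: a median correction of -3.6 kcal/mol, four in five between -4.9 kcal/mol and -3.1 kcal/mol; here it lies inside that range. What to try on a further reaction of the class: take off 3.6 kcal/mol, allow a margin of 1.3 kcal/mol; at least four cases in five stayed inside that. For this reaction the median correction gives 31.4 kcal/mol, the computed barrier 31.4 kcal/mol: a gap of 0.0 kcal/mol, inside the margin.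

How often such an estimate holds was counted on some computed cases of the class; for further cases it may hold less often.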